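What do two of these ketenes make, and how far does the figure for the step depend on the method chosen?

Look first at what sits on the reacting atoms. In `C[CH:6]=[C:3]=O` a methyl group and a hydrogen stand on C6, and C3 carries a doubly bonded oxygen. In `C[CH:5]=[C:4]=O` a methyl group and a hydrogen stand on C5, and C4 carries a doubly bonded oxygen. The two reactants are one and the same compound, told apart here only by their labels. The product is `C[C@@H:6]1[C:3](=O)[C@H:5](C)[C:4]1=O`. The step drawn here, read from left to right, is a [2+2] cycloaddition of two ketenes to a cyclobutane-1,3-dione.

Each methyl-bearing carbon bonds to the carbonyl carbon of the other molecule: C6-C4 forms, and C3-C5 is a new bond. C6-C3 drops to a single bond, and C5-C4 drops to a single bond. C5 and C6 each have four neighbours in the product: a methyl carbon, a hydrogen, C3 and C4. Both are drawn as stereocentres.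

Electronic energies in the gas phase are used throughout; both levels are run on one set of geometries, from B3LYP-D3(BJ)/def2-SVP; each reaction energy is taken between the separate, relaxed molecules of the two sides. The reaction energy of this step is -25.0 kcal/mol at B3LYP/def2-SVP, -30.2 kcal/mol at B3LYP-D3(BJ)/def2-SVP: the reaction energy shifts by -5.2 kcal/mol. Among the 52 steps counted for this class, the shift has its median at -7.3 kcal/mol; -7.9 kcal/mol to -5.2 kcal/mol holds eight of ten; this step, one of those counted, lies at the upper end of that span. For a further step of this class, the estimate of the reaction energy at B3LYP-D3(BJ)/def2-SVP is the value at B3LYP/def2-SVP less 7.3 kcal/mol, with a margin of 2.1 kcal/mol (how far the span above reaches from its median); it is the shift's spread that the margin measures: how near either level comes to the true value is another matter. Worked on this step, -25.0 kcal/mol less 7.3 kcal/mol makes -32.3 kcal/mol; at B3LYP-D3(BJ)/def2-SVP the calculation gives -30.2 kcal/mol; 2.1 kcal/mol apart, inside the margin.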